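Next to the metal sit the groups that do the work, and that is where your question about how this ketone gets its hydrogens begins: `c1cc(-c2cn([C@H]3CCC[C:5]3=[O:2])nn2)cs1.[RuH:1]1<-2<-3<-4<-5<-6(<-[cH]7[cH]2[cH]3[cH]6[cH]5[cH]74)<-[NH2:4]CC[N]1S(=O)(C)=O>>c1cc(-c2cn([C@H]3CCC[C@H:5]3[OH:2])nn2)cs1.[Ru:1]<-1<-2<-3<-4<-56(<-[cH]7[cH]5[cH]4[cH]1[cH]2[cH]73)[N](S(C)(=O)=O)CC[NH:4]6`. Arrows in the drawing mark atoms through which ligands lend electrons to the metal, and neighbouring carbons with arrows are held side-on as one unit. At the start Ru1 carries benzene and a mesylated ethylenediamine. Both geometries and energies are those of OrbMol v2 (a neural network potential). Look at the diamine in the drawing: one nitrogen on Ru1 bears the methanesulfonyl group, and an ethylene bridge joins it to N4, which is also on Ru1 and carries H4. The metal itself carries H1, the hydride. The partner is a cyclopentanone with its carbonyl at C5-O2, and the ring carbon beside C5 carries a triazole that ends in a thiophene. What happens here is a transfer of two hydrogens, one from ruthenium and one from nitrogen, to a carbonyl group. As the drawing has it, C5-H1 and O2-H4 form while Ru1-H1 and N4-H4 break. The ketone turns into a cyclopentanol with a new stereocentre at C5, and the metal keeps its benzene and its diamine.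

The drawing leaves questions open. Do the partners drift apart at the ends of the step, or do they stay as a pair? How far has each hydrogen travelled at the saddle point? Do they travel as a single event? How tall is the climb, and where does the step finish against its start?

Take the ends first. At the start and at the end the two molecules make up a single complex. No bond lengths are given for the start and the end, as too few were checked.

Now follow H1: C5-H1 is 1.24 Å at the top of the barrier, and Ru1-H1 is 1.85 Å at the top of the barrier. Then take H4: O2-H4 comes to 1.27 Å at the top of the barrier, and N4-H4 stands at 1.21 Å at the top of the barrier. Their paths read like this: the angle Ru1-H1-C5 is 151° at the top of the barrier, and the angle N4-H4-O2 measures 167° at the top of the barrier. Around them, O2-C5 stands at 1.31 Å at the top of the barrier, and Ru1-N4 comes to 2.08 Å at the top of the barrier. Put those together: at the transition state the hydride lies nearer to carbon than to the metal but still bridges both, and the proton is on the move. A stop on the way, at an ion pair in which only the hydride has moved, is not ruled out by this method, and it would mean a second saddle point.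

Now the climb itself, in energy. OrbMol v2 was fitted to ωB97M-V/def2-TZVPD; a small network trained at this level on similar steps corrected its electronic energies. Read the profile from its foot. Barriers count from the first minimum, as gas-phase electronic energy. The step faces a barrier of 20.3 kcal/mol. The barrier counts from one arrangement and conformer of the partners, and a lower one may exist. The end lies 8.5 kcal/mol above the start. Zero-point energy is missing from the electronic energies, and a hydrogen moves in this step.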